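`C/[N+:10]([CH2-:7])=[CH:9]/[C:4](C)=[O:8].CC(C)[C:3]#[CH:1]`

Look first at what sits around the reacting atoms: C9 carries an acetyl group and is doubly bonded to N10, N10 also bears a methyl group and the methylene end C7, while on the alkyne C3 carries an isopropyl group and C1 a hydrogen. The step as drawn is `C/[N+:10]([CH2-:7])=[CH:9]/[C:4](C)=[O:8].CC(C)[C:3]#[CH:1]>>CC(C)[C:3]1=[CH:1][CH2:7][N:10](C)[C@@H:9]1[C:4](C)=[O:8]`.

The step drawn here, read from left to right, is a 1,3-dipolar cycloaddition of an azomethine ylide to an alkyne.

Two bonds form, C9-C3 and C7-C1, the triple bond C3-C1 ends up double, and the double bond C9-N10 ends up single. The drawn product holds a five-membered ring with a nitrogen in it.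

The forecaster reasoned that the acetyl group on C9 should be conjugated with the ylide. C9 should give up part of that conjugation as it bends out of plane, and that should raise the barrier a little. Joining the more substituted end C9 to C3 should cost a small extra price. The forecaster judged azomethine ylides very reactive and the alkyne a decent partner. From the structures one would expect two pi bonds to be traded for two carbon-carbon sigma bonds, with the charge-separated dipole gone. The forecaster reasoned that the new ring should cost little and that the lost acetyl conjugation at C9 should trim the gain.

How high is the climb, then? Unless something else is named, an energy here is an electronic energy at ωB97M-V/def2-TZVP on geometries from B3LYP-D3(BJ)/def2-SVP in the gas phase and a barrier is counted from the separated molecules. For this ylide and this alkyne the calculation finds a 6.7 kcal/mol barrier at ωB97M-V/def2-TZVP//B3LYP-D3(BJ)/def2-SVP in the gas phase, in electronic energy, above the separated molecules. The blind forecast of 9.5 kcal/mol for the barrier in electronic energy above the separated molecules at ωB97M-V/def2-TZVP//B3LYP-D3(BJ)/def2-SVP in the gas phase turned out 2.8 kcal/mol too high.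

The two partners can also sit together in a complex, and the count can start there. That start gives a 13.8 kcal/mol barrier at ωB97M-V/def2-TZVP//B3LYP-D3(BJ)/def2-SVP in the gas phase, in electronic energy, above the complex of the two partners. Counted from the complex of the two partners the barrier in electronic energy at B3LYP-D3(BJ)/def2-SVP in the gas phase is 8.7 kcal/mol higher than counted from the separated molecules. One caution: in a basis of this size each partner borrows the other's basis functions once the two are close, which lowers the complex and the transition state by a few kcal/mol against the separated molecules (basis-set superposition).

Now keep the geometries and change the method. On the geometries optimised at B3LYP-D3(BJ)/def2-SVP, the saddle point's and those of the minima on both sides, the barrier in electronic energy above the separated molecules in the gas phase comes to 3.0 kcal/mol at B3LYP-D3(BJ)/def2-SVP, 11.1 kcal/mol at B3LYP/6-31G(d), 2.0 kcal/mol at PBE0-D3(BJ)/def2-SVP, 4.5 kcal/mol at PBE0-D3(BJ)/def2-TZVP and 6.7 kcal/mol at ωB97M-V/def2-TZVP. From B3LYP-D3(BJ)/def2-SVP to B3LYP/6-31G(d)//B3LYP-D3(BJ)/def2-SVP the barrier, counted from the separated molecules, rises by 8.1 kcal/mol; both barriers are in electronic energy in the gas phase. From B3LYP-D3(BJ)/def2-SVP to PBE0-D3(BJ)/def2-TZVP//B3LYP-D3(BJ)/def2-SVP the barrier, counted from the separated molecules, rises by 1.5 kcal/mol; both barriers are in electronic energy in the gas phase.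

Surrounding media come last. The barrier, counted from the separated molecules, rises by 1.5 kcal/mol on the way from the gas phase into a conductor-like polarizable continuum model of toluene, at B3LYP-D3(BJ)/def2-SVP, in electronic energy. The barrier, counted from the separated molecules, rises by 1.7 kcal/mol on the way from the gas phase into the SMD (solvation model based on density) continuum model of toluene, at B3LYP-D3(BJ)/def2-SVP, in electronic energy. The barrier, counted from the separated molecules, rises by 2.6 kcal/mol on the way from the gas phase into a conductor-like polarizable continuum model of acetonitrile, at B3LYP-D3(BJ)/def2-SVP, in electronic energy. The barrier, counted from the separated molecules, rises by 2.5 kcal/mol on the way from the gas phase into the SMD (solvation model based on density) continuum model of acetonitrile, at B3LYP-D3(BJ)/def2-SVP, in electronic energy.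

Where does the step lead? The step delivers a reaction energy of -71.9 kcal/mol at ωB97M-V/def2-TZVP//B3LYP-D3(BJ)/def2-SVP in the gas phase, in electronic energy, between the separate, relaxed molecules of the two sides. The blind forecast of -60.0 kcal/mol for the reaction energy in electronic energy between the separate, relaxed molecules of the two sides at ωB97M-V/def2-TZVP//B3LYP-D3(BJ)/def2-SVP in the gas phase turned out 11.9 kcal/mol too high. The path shows a reaction energy of -59.5 kcal/mol at ωB97M-V/def2-TZVP//B3LYP-D3(BJ)/def2-SVP in the gas phase, in electronic energy, between the minima at the two ends of the path. The path also carries a reaction energy of -55.2 kcal/mol at B3LYP-D3(BJ)/def2-SVP in the gas phase, in electronic energy, between the minima at the two ends of the path.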